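The bonds that have to be made and broken are named by the atom labels of the reaction as drawn: `C[C:5](C)=[C:1]=O.CC(C)OC[C:4]#[CH:9]>>CC(C)OC[C:4]1=[CH:9][C:1](=O)[C:5]1(C)C`. The step drawn here, read from left to right, is a [2+2] cycloaddition of a ketene with an alkyne to a cyclobutenone. Two bonds form, C5-C4 and C1-C9, and each joins a carbon of the ketene to a carbon of the alkyne. No pair of bonded atoms is separated. C5-C1 drops to a single bond, and C9-C4, a triple bond in the alkyne, is a double bond in the product. In the ketene `C[C:5](C)=[C:1]=O`, C1 is the central carbon, double-bonded to both the oxygen and C5, and C5 carries two methyl groups. The alkyne `[CH:9]#[C:4]COC(C)C` is also an ether: its terminal carbon C9 bears a hydrogen, while C4 bears a methylene group whose oxygen is linked to an isopropyl group. The product `CC(C)OC[C:4]1=[CH:9][C:1](=O)[C:5]1(C)C` contains a four-membered ring of carbon atoms. Within this ring, the carbonyl carbon C1 is bonded to C5 and C9, and the dimethyl-substituted C5 is bonded to C4. The isopropoxymethyl side chain stands on C4, and the hydrogen stands on C9. The energies are electronic, in the gas phase; one set of geometries, optimised at B3LYP-D3(BJ)/def2-SVP, serves both levels; by reaction energy is meant the difference between the separate, relaxed molecules of the two sides. This step's reaction energy is -41.5 kcal/mol at B3LYP/def2-SVP and -48.3 kcal/mol at B3LYP-D3(BJ)/def2-SVP; the shift is -6.8 kcal/mol. For this class (76 counted steps), the shift has a median of -5.5 kcal/mol, eight of ten from -7.5 kcal/mol to -4.1 kcal/mol; this step is among those counted and lies inside that span. Given a further step of the class, take 5.5 kcal/mol off the value at B3LYP/def2-SVP, and the result estimates that step's reaction energy at B3LYP-D3(BJ)/def2-SVP, allowing 2.0 kcal/mol, that span's farthest reach from its median; what the margin covers is the shift's spread among the counted steps, not the error of either level. This step by the rule: -41.5 kcal/mol less 5.5 kcal/mol comes to -47.0 kcal/mol, where B3LYP-D3(BJ)/def2-SVP gives -48.3 kcal/mol; the two values lie 1.3 kcal/mol apart, inside the margin.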